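`N/[N:2]=[C:3](O)\[C:7](N)=[CH:4]\N`

On the reactant side, an amino group sits on each of N2, C7 and C4, and a hydroxyl group sits on C3; the step is drawn as `N/[N:2]=[C:3](O)\[C:7](N)=[CH:4]\N>>N[N:2]1[CH:4](N)[C:7](N)=[C:3]1O`. By its class are meant the steps of two public data sets, computed anew, that share its pattern of bonds formed, broken and changed in order between the same elements.

What is the reactant? It is an open chain of four reacting atoms, N2, C3, C7 and C4, with no ring anywhere in the molecule. A double bond stands at each end of the chain: C3-N2 joins carbon to nitrogen and C7-C4 joins two carbons. The single bond C3-C7 links these two double bonds.

How are the groups spread over the chain? The amino group on N2 and the hydroxyl group on C3 stand on the two ends of the carbon-nitrogen double bond. The amino groups on C7 and C4 stand on the two ends of the carbon-carbon double bond. C4 also carries one hydrogen, and it is the only reacting atom that does.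

Which bonds change? The two ends of the chain join, and C4-N2 is the new bond. No bond breaks. C7-C4 drops to a single bond, C3-N2 drops to a single bond, and C3-C7 rises to a double bond. All four changes belong to the same step.

What do the reacting atoms form on the way? At the saddle point they form a ring of four atoms.

What is new in the product? It has a four-membered ring of one nitrogen and three carbons, with its one double bond between C3 and C7. N2 now bonds to two ring carbons and keeps its amino group. C4 is a saturated ring carbon bearing its amino group and its hydrogen, while the hydroxyl group on C3 and the amino group on C7 stand on the two ends of the ring double bond.

Both barriers are electronic energies in the gas phase, counted from the minimum at the reactant end of the path, on geometries from B3LYP-D3(BJ)/def2-SVP. At M06-2X/def2-TZVP this step's barrier is 52.2 kcal/mol, at ωB97M-V/def2-TZVP 50.5 kcal/mol: a move by -1.7 kcal/mol. Among the 261 steps of its class computed alike the median move is -1.6 kcal/mol; between -2.2 kcal/mol and -1.2 kcal/mol lie eight of ten: this step lies inside that span. The barrier at M06-2X/def2-TZVP with the class's median added came within 0.6 kcal/mol of the barrier at ωB97M-V/def2-TZVP in eight of ten or more of these steps: allow for as much on a next step of the class. This step's own sum, 50.6 kcal/mol, misses its barrier at ωB97M-V/def2-TZVP by 0.1 kcal/mol: within the allowance; taken as it is, the barrier at M06-2X/def2-TZVP misses that at ωB97M-V/def2-TZVP by 1.7 kcal/mol; this step is itself among the 261 steps counted.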